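`Cc1cccc([C:5]#[N+:7][S-:1])c1.C[C:6]#[CH:3]>>Cc1cccc(-[c:5]2[n:7][s:1][cH:3][c:6]2C)c1`

`Cc1cccc([C:5]#[N+:7][S-:1])c1.OC[C:6]#[CH:3]>>Cc1cccc(-[c:5]2[n:7][s:1][cH:3][c:6]2CO)c1`

As drawn, from left to right, either reaction is a 1,3-dipolar cycloaddition of a nitrile sulfide to an alkyne.

The one change between the two drawings is the group on C6 of the alkyne: a methyl group in the methyl member, and a hydroxymethyl group, a carbon bearing a hydroxyl, in the hydroxymethyl member. The alkyne is propyne in the methyl member and propargyl alcohol in the hydroxymethyl member. In each, C6 is the inner alkyne carbon, triple-bonded to C3, the end carbon, which carries a hydrogen. The partner is the same molecule in both reactions, a nitrile sulfide: a chain of C5, N7 and S1, with a triple bond from C5 to a positive N7, a negative S1 on N7, and a meta-tolyl ring on C5. In both members two new bonds form, C5-C6 and S1-C3, and no drawn bond breaks outright. The C5-N7 and C6-C3 triple bonds end up as bonds of a ring. The changed group stands directly on C6, an atom that gains a bond. The products are isothiazoles, each with a five-membered ring of S1, N7, C5, C6 and C3, keeping the tolyl ring on C5 and the hydrogen on C3.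

The kind of energy and the level stay the same throughout: electronic energy, at B3LYP-D3(BJ)/def2-SVP; for either member a barrier is the height above the separated molecules; a gap is called only where it is larger than 1.0 kcal/mol; one set of geometries, from the gas phase, serves both media. In the gas phase the barrier is 10.1 kcal/mol for the methyl member and 7.1 kcal/mol for the hydroxymethyl member: the hydroxymethyl member has the lower barrier, by 3.0 kcal/mol. In a conductor-like polarizable continuum model of toluene one finds a barrier of 11.4 kcal/mol for the methyl member and of 8.4 kcal/mol for the hydroxymethyl member; the hydroxymethyl member's is the lower by 3.0 kcal/mol. From the gas phase to the conductor-like model of toluene the methyl member's barrier moves by +1.3 kcal/mol and the hydroxymethyl member's by +1.3 kcal/mol; the gap, the hydroxymethyl member's barrier less the methyl member's, stays at -3.0 kcal/mol: unchanged to the tenth. With 312 pairs of 247 reactions of this class counted, a gap moves by 0.1 kcal/mol in the median where a barrier moves by 1.2 kcal/mol (sizes alone), and by 0.3 kcal/mol or less in eight pairs of ten; among the 99 pairs with a called gap in the gas phase the order is the same in the conductor-like model of toluene for 91, the other way round for none and too close to call for 8; this pair is one of those counted. If a further pair of this class is in question, the gap in the conductor-like model of toluene is usually found within 0.3 kcal/mol of the gap in the gas phase; a single barrier is another matter: its median move, 1.2 kcal/mol, is at least twice the gap's, 0.1 kcal/mol; these numbers are on the change of medium alone, not on how true the continuum model is. Here the gap moves by 0.0 kcal/mol, which is within the allowance of 0.3 kcal/mol; the order of the two holds, with the hydroxymethyl member the lower in the gas phase as in the conductor-like model of toluene.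

How often such an estimate holds was counted on some computed cases of the class; for further cases it may hold less often.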